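Start with the groups at the reacting atoms, and keep the drawing in front of you: `COC(=O)[C:6](C)=[C:4]=O.C1C[CH:3]=[CH:7]1>>COC(=O)[C@:6]1(C)[C:4](=O)[C@H:7]2CC[C@@H:3]12`. The step drawn here, read from left to right, is a [2+2] cycloaddition of a ketene with an alkene to a cyclobutanone.

What sits on the left? The ketene `COC(=O)[C:6](C)=[C:4]=O` has a methyl group and a methyl ester group on C6, and C6 is double-bonded to C4, which bears the ketene oxygen. And its partner? The alkene `[CH:3]1=[CH:7]CC1` is cyclobutene, a four-membered ring whose double bond joins C3 and C7; each of these two carbons bears one hydrogen and has a ring methylene group as its other neighbour.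

What stands on the right? You have one molecule, `COC(=O)[C@:6]1(C)[C:4](=O)[C@H:7]2CC[C@H:3]21`, built of two four-membered rings that share the C7-C3 bond. One ring is the cyclobutanone, made of C6, C4, C7 and C3; the other is made of C7, C3 and the two methylene carbons. Which bonds are new? C6-C3 forms, and C4-C7 forms. What becomes of the double bonds you started with? C6-C4 drops to a single bond, and C7-C3 drops to a single bond. C4 is now the ring's carbonyl carbon, flanked by C6 and C7. C6 now has four carbon neighbours: C4, C3, the methyl carbon and the ester carbon. The product as drawn has three stereocentres, at C6, C7 and C3.

Both levels are run on one set of geometries, from B3LYP-D3(BJ)/def2-SVP; the energies are electronic, in the gas phase; reaction energies are differences between the separate, relaxed molecules of the two sides. At M06-2X/def2-TZVP this step's reaction energy is -23.2 kcal/mol; at ωB97M-V/def2-TZVP it is -27.0 kcal/mol: a shift of -3.8 kcal/mol. Within the class, over 85 counted steps, the same change of level shifts the reaction energy by -2.9 kcal/mol in the median, by -3.6 kcal/mol to -2.5 kcal/mol in eight of ten; this step, one of those counted, lies under that span. As to a further step of the class, take 2.9 kcal/mol off its reaction energy at M06-2X/def2-TZVP to estimate the one at ωB97M-V/def2-TZVP, with a margin of 0.7 kcal/mol (how far that span reaches from its median); the margin tells how well the one level can stand in for the other in this class, not how accurate either is. This step by the rule: -23.2 kcal/mol less 2.9 kcal/mol comes to -26.1 kcal/mol; the calculation at ωB97M-V/def2-TZVP has -27.0 kcal/mol, a gap of 0.9 kcal/mol, outside the margin.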